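The first thought on seeing the structures would settle on the terminal oxygen and its negative formal charge. The step as drawn is `C/[C:4]([CH3:2])=[O+:6]/[O-:1]>>C[C:4](=[CH2:2])[O:6][OH:1]`. As drawn, from left to right, this step is a 1,4-shift of a hydrogen from the syn alkyl group of a carbonyl oxide to its end oxygen. In the reactant O1 carries the negative formal charge and O6 the positive one. C4 is double-bonded to O6 and bears two methyl groups, one of which holds C2 with its hydrogen H2. H2 moves from C2 to O1: the H2-O1 bond forms and the H2-C2 bond breaks. In the drawn product C2-C4 has become a double bond and C4-O6 has dropped to a single bond.

The forecaster judged that H2-C2 would be a strong bond, and mistook it for one unactivated by any heteroatom, though it is an α C-H bond activated by the adjacent carbonyl oxide group. It reasoned that the new double bond between C2 and C4 would repay that cost only in part at the saddle point. The forecaster thought that O1 would be a good acceptor of the hydrogen because of its anionic character. That should keep the barrier below that of an ordinary alkane hydrogen transfer. The forecaster assumed that the second methyl group would help the new double bond slightly as a weak donor. The forecaster concluded with one firm figure for the barrier in electronic energy. For the shape of the saddle point, the forecaster argued that a strongly exothermic step would lean toward the reactant. It reasoned that the stretching of H2-C2 needed to reach the saddle point would pull the structure back toward the middle. The forecaster concluded that the transition state would be central. The forecaster expected H2-C2 to be clearly stretched yet unbroken there. It reasoned that H2-O1 would still be clearly elongated at the same point.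

Now the calculation. The level is ωB97M-V/def2-TZVP//B3LYP-D3(BJ)/def2-SVP in the gas phase and the energies are given in electronic energy, unless something else is named; a barrier is counted from the reactant at its lowest located minimum. The step as a whole carries a reaction energy of -17.6 kcal/mol in electronic energy between the separate, relaxed molecules of the two sides at ωB97M-V/def2-TZVP//B3LYP-D3(BJ)/def2-SVP in the gas phase. The path runs in one stage, and its saddle point has a single imaginary frequency of 1548i cm-1. A continuum around the molecule is one further question. Going from the gas phase to a conductor-like polarizable continuum model of toluene at B3LYP-D3(BJ)/def2-SVP, in electronic energy, raises the barrier, counted from the reactant at its lowest located minimum, by 1.6 kcal/mol. The second solvent stands next to it. Going from the gas phase to a conductor-like polarizable continuum model of acetonitrile at B3LYP-D3(BJ)/def2-SVP, in electronic energy, raises the barrier, counted from the reactant at its lowest located minimum, by 3.2 kcal/mol. The barrier itself comes next, method by method. Keeping the structures of the saddle point and of the minima on both sides as B3LYP-D3(BJ)/def2-SVP gave them, the barrier in electronic energy above the reactant at its lowest located minimum in the gas phase is 16.2 kcal/mol at B3LYP-D3(BJ)/def2-SVP, 19.0 kcal/mol at B3LYP-D3(BJ)/6-31G(d), 17.4 kcal/mol at M06-2X/6-311+G(d,p), 15.5 kcal/mol at PBE0-D3(BJ)/def2-TZVP and 16.0 kcal/mol at ωB97M-V/def2-TZVP. The blind forecast of 18.0 kcal/mol for the barrier in electronic energy above the reactant at its lowest located minimum at ωB97M-V/def2-TZVP//B3LYP-D3(BJ)/def2-SVP in the gas phase was 2.0 kcal/mol too high, which counts as a hit.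

The geometry of the moving hydrogen is the next thing to follow. The methyl carbon begins with H2-C2 measuring 1.10 Å at the reactant end of the path, and the optimised saddle point has H2-C2 measuring 1.34 Å at the transition state. The forecast of 1.33 Å for H2-C2 was 0.01 Å too short, which counts as a hit. On the product side O1 holds its finished bond, with H2-O1 measuring 0.97 Å at the product end of the path, while the saddle point has H2-O1 measuring 1.36 Å at the transition state. The forecast of 1.32 Å for H2-O1 was 0.04 Å too short, which counts as a hit.

Bond orders and charges describe the same structure in another way. The bond orders are of Wiberg's kind, in the IAO basis and the charges are IAO charges, at B3LYP-D3(BJ)/def2-SVP. The two bonds to the moving hydrogen stand at a bond order of 0.37 for H2-O1 at the transition state and a bond order of 0.51 for H2-C2. The heavy-atom frame of the saddle point has a bond order of 1.33 for C2-C4 and a bond order of 1.32 for C4-O6. On the moving atom the calculation goes from 0.18 e on H2 at the reactant end of the path to 0.25 e on H2 at the transition state. The carbon it leaves goes from -0.42 e on C2 at the reactant end of the path to -0.50 e on C2 at the transition state. The motion across the saddle point has its own measure in the imaginary mode. Of the stretching of the two forming and breaking bonds in the imaginary mode, H2-O1 makes up 61%. How far have the two bonds come at this point? H2-O1 stands at 42% of its change in bond order at the transition state, and H2-C2 stands at 45% of its change in bond order. On average the two forming and breaking bonds stand at 43% of their change in bond order. H2-C2 and H2-O1 are about equally far along at the transition state. There remains the look of the saddle point as a whole. The blind forecast that the transition state would be central holds: the transition state is central.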